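In `COC(=O)C[C:7](=[S:2])[O:3][c:8]1ccccc1>>COC(=O)C[C:7]([S:2][c:8]1ccccc1)=[O:3]`, the new bond C8-S2 forms and the bond C8-O3 breaks. C7-S2 drops to a single bond, and O3-C7 rises to a double bond. C8 is a carbon of the phenyl ring, so the ring passes from O3 to S2, while both of these atoms stay bonded to C7 on each side of the arrow. The methylene carbon that carries the ester group also stays on C7.

As drawn, from left to right, this step is a 1,3 shift of an aryl group from oxygen to sulfur in O-aryl thiono compounds.

Where do the geometries come from? The saddle point and the minima on both sides were optimised at B3LYP-D3(BJ)/def2-SVP in the gas phase. Every other level in this account is a single point on those geometries. Two questions stay open: how high is the barrier at the geometry's own level, and how far does the number differ from one level to another?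

Unless the sentence names something else, read every energy as electronic energy at B3LYP-D3(BJ)/def2-SVP in the gas phase and every barrier as measured from the reactant at its lowest located minimum. The step faces a barrier of 42.9 kcal/mol at B3LYP-D3(BJ)/def2-SVP in the gas phase, in electronic energy, above the reactant at its lowest located minimum. Its two ends are separated by a -10.2 kcal/mol reaction energy at B3LYP-D3(BJ)/def2-SVP in the gas phase, in electronic energy, between the reactant and the product, each at its lowest located minimum.

What does B3LYP/6-31G(d) give for the same structures? The step there faces a barrier of 42.7 kcal/mol at B3LYP/6-31G(d)//B3LYP-D3(BJ)/def2-SVP in the gas phase, in electronic energy, above the reactant at its lowest located minimum. It carries a -9.2 kcal/mol reaction energy at B3LYP/6-31G(d)//B3LYP-D3(BJ)/def2-SVP in the gas phase, in electronic energy, between the reactant and the product, each at its lowest located minimum. From B3LYP-D3(BJ)/def2-SVP to B3LYP/6-31G(d)//B3LYP-D3(BJ)/def2-SVP the barrier, counted from the reactant at its lowest located minimum, moves by 0.2 kcal/mol: the two values count as about the same; both barriers are in electronic energy in the gas phase.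

What happens when the basis set is changed to that of B3LYP-D3(BJ)/def2-TZVP? The answer for the climb is a barrier of 40.5 kcal/mol at B3LYP-D3(BJ)/def2-TZVP//B3LYP-D3(BJ)/def2-SVP in the gas phase, in electronic energy, above the reactant at its lowest located minimum. For the two ends, the calculation arrives at a -12.7 kcal/mol reaction energy at B3LYP-D3(BJ)/def2-TZVP//B3LYP-D3(BJ)/def2-SVP in the gas phase, in electronic energy, between the reactant and the product, each at its lowest located minimum. From B3LYP-D3(BJ)/def2-SVP to B3LYP-D3(BJ)/def2-TZVP//B3LYP-D3(BJ)/def2-SVP the barrier, counted from the reactant at its lowest located minimum, falls by 2.4 kcal/mol; both barriers are in electronic energy in the gas phase.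

Now another functional and another basis set together: what does M06-2X/6-311+G(d,p) give? The saddle point stands at a barrier of 47.2 kcal/mol at M06-2X/6-311+G(d,p)//B3LYP-D3(BJ)/def2-SVP in the gas phase, in electronic energy, above the reactant at its lowest located minimum. The ends of the step show a -9.9 kcal/mol reaction energy at M06-2X/6-311+G(d,p)//B3LYP-D3(BJ)/def2-SVP in the gas phase, in electronic energy, between the reactant and the product, each at its lowest located minimum. From B3LYP-D3(BJ)/def2-SVP to M06-2X/6-311+G(d,p)//B3LYP-D3(BJ)/def2-SVP the barrier, counted from the reactant at its lowest located minimum, rises by 4.3 kcal/mol; both barriers are in electronic energy in the gas phase.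

One level remains, and the question for it is the same: what does ωB97M-V/def2-TZVP give? On the same saddle point the step faces a barrier of 45.0 kcal/mol at ωB97M-V/def2-TZVP//B3LYP-D3(BJ)/def2-SVP in the gas phase, in electronic energy, above the reactant at its lowest located minimum. Its two ends are separated by a -11.2 kcal/mol reaction energy at ωB97M-V/def2-TZVP//B3LYP-D3(BJ)/def2-SVP in the gas phase, in electronic energy, between the reactant and the product, each at its lowest located minimum. From B3LYP-D3(BJ)/def2-SVP to ωB97M-V/def2-TZVP//B3LYP-D3(BJ)/def2-SVP the barrier, counted from the reactant at its lowest located minimum, rises by 2.1 kcal/mol; both barriers are in electronic energy in the gas phase.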